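The step at issue, `C[C:9]1=[C:1](Cl)[CH2:2][C:8](=[O:7])[CH2:4]1>>C[C:9]([C:1](Cl)=[CH2:2])=[CH2:4].[C-:8]#[O+:7]`, requires two bonds to break, C2-C8 and C4-C8, and both are bonds to the same atom, the carbonyl carbon C8. No bond forms between atoms that were unconnected in the reactant. The remaining changes concern atoms that stay joined: C2-C1 rises to a double bond, C9-C4 rises to a double bond, and C1-C9 drops to a single bond. C8-O7 is drawn double in the ketone and triple in the carbon monoxide.

As drawn, from left to right, this step is a cheletropic loss of carbon monoxide from a cyclic ketone to a diene.

The drawn structures settle several matters. The reactant is a five-membered ring. Its atoms run C9, C1, C2, C8 and C4 in that order, and C4 closes back onto C9. C9 carries a methyl group and C1 a chlorine atom, and the ring double bond joins these two atoms. C2 and C4 are the methylene carbons on either side of C8, so each bond to be broken joins a ring methylene carbon to the carbonyl carbon. The two sides of the ring differ: C2 is attached to the chlorine-bearing C1, and C4 to the methyl-bearing C9. In the diene, C2, C1, C9 and C4 form a chain with a double bond at each end, with the chlorine atom and the methyl group on the two inner carbons.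

The drawing is silent on timing and on energy, and three questions remain open. Where along the path does the transition state lie? Do C2-C8 and C4-C8 change together, or one after the other? And how high is the barrier?

Throughout, energies are given in electronic energy at B3LYP-D3(BJ)/def2-SVP in the gas phase, unless something else is named, and a barrier is counted from the minimum at the reactant end of the path. Further, bond orders are Wiberg bond orders in the IAO basis.

What there is to watch is C8 and its two ring neighbours, through the distance and the bond order of each link.

50% into the stretch of the path in which the bonds change, the electronic energy at B3LYP-D3(BJ)/def2-SVP in the gas phase stands at 55.8 kcal/mol above the minimum at the reactant end of the path; C2-C8 is 2.11 Å long (bond order 0.43), C4-C8 is 2.10 Å long (0.43).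

The sequence of the two cleavages is a matter of the whole stretch. On that sequence, along the path C4-C8 and C2-C8 change together. The saddle point is the next thing to locate. The transition state lies at 51% of the stretch of the path in which the bonds change, and judged by how far the bond changes have come, the transition state is central. Seen as a whole, the path runs in one stage.

The climb to that saddle point comes out as a 55.9 kcal/mol barrier in electronic energy above the minimum at the reactant end of the path at B3LYP-D3(BJ)/def2-SVP in the gas phase. Beside it stands a 58.1 kcal/mol barrier in electronic energy above the minimum at the reactant end of the path at ωB97M-V/def2-TZVP//B3LYP-D3(BJ)/def2-SVP in the gas phase.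

Beyond the saddle point, attention stays on the same two links, now with C8 and O7 departing from the carbon chain.

99% into the stretch of the path in which the bonds change, the electronic energy at B3LYP-D3(BJ)/def2-SVP in the gas phase stands at 38.4 kcal/mol above the minimum at the reactant end of the path; C2-C8 is 2.68 Å long (bond order 0.05), C4-C8 is 2.67 Å long (0.06). The point at 99% of that stretch is not the path's end: its energy stands 7.6 kcal/mol above the minimum at the product end of the path. The step has a reaction energy in electronic energy between the minima at the two ends of the path at B3LYP-D3(BJ)/def2-SVP in the gas phase that comes to 30.8 kcal/mol. With the geometries unchanged, a better level, ωB97M-V/def2-TZVP, gives this step a reaction energy of +26.2 kcal/mol.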